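`C/[C:4](N)=[C:5](N)\[C:8](N)=[CH:9]/C`

The bonds that have to change lie among C4, C5, C8 and C9: `C/[C:4](N)=[C:5](N)\[C:8](N)=[CH:9]/C>>C[C:4]1(N)[C:5](N)=[C:8](N)[CH:9]1C`. The steps classed with this one are steps that start from one molecule, taken from a public data set and computed anew; they share one pattern of bonds with it: a carbon-carbon bond forms, a carbon-carbon single bond becomes a double bond and two carbon-carbon double bonds become single bonds. Membership goes by the changing bonds and by which of them share an atom, not by what else the molecule bears; the largest member has 10 non-hydrogen atoms. The reactant is an open chain of six carbons and a conjugated diene: its double bonds lie between C4 and C5 and between C8 and C9, and the single bond C5-C8 joins them. The chain ends in a methyl group on either side. C4 bears that methyl group and an amino group, C5 and C8 bear one amino group each, and C9 bears the other methyl group and a hydrogen. C4 and C9, the two ends of the diene, have no bond between them in the reactant. C4-C9 is the new bond. C5-C4 drops to a single bond, C8-C9 drops to a single bond, and C5-C8 rises to a double bond. At the saddle point the reacting atoms form a ring of four atoms. The product is a cyclobutene, a four-membered carbon ring with its double bond between C5 and C8. C4 is now a saturated ring carbon holding a methyl group and an amino group, and C9 is a saturated ring carbon holding a methyl group and a hydrogen. Gas phase, electronic energies, barriers from the minimum at the reactant end of the path; the geometries come from B3LYP-D3(BJ)/def2-SVP. At M06-2X/def2-TZVP this step's barrier is 38.8 kcal/mol, at ωB97M-V/def2-TZVP 37.1 kcal/mol: a move by -1.7 kcal/mol. In its class, 388 steps computed alike, the same change comes to -1.5 kcal/mol in the median and to between -1.9 kcal/mol and -1.1 kcal/mol in eight of ten: this step lies inside that span. For a next step of this class computed alike, add the class's median to its barrier at M06-2X/def2-TZVP and allow 0.4 kcal/mol either way for the barrier at ωB97M-V/def2-TZVP: the sum lay that near in eight of ten or more of the steps counted. Taken as it is, this step's barrier at M06-2X/def2-TZVP misses the one at ωB97M-V/def2-TZVP by 1.7 kcal/mol; the class's median added gives a sum of 37.3 kcal/mol, 0.2 kcal/mol away: within the allowance. This step belongs to the 388 steps counted.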